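The forecaster thought at once of ring closure when it saw the step drawn as `COC(=O)[C:7]#[N+:6][N-:4]C.c1csc([C:5]#[CH:3])c1>>COC(=O)[c:7]1[n:6][n:4](C)[c:5](-c2cccs2)[cH:3]1`. As drawn, from left to right, this step is a 1,3-dipolar cycloaddition of a nitrile imine to an alkyne. Partner A is `C[N-:4][N+:6]#[C:7]C(=O)OC`, which bears N4, N6 and C7, and partner B is `[CH:3]#[C:5]c1cccs1`, which bears C3 and C5.

In partner A, C7 carries the ester group and is triply bonded to N6, while N4, bonded to N6, carries the methyl group. In partner B, the triple bond joins C5, which carries the thienyl ring, to C3, which carries one hydrogen. Two bonds form, C7-C3 and N4-C5. The product, `COC(=O)[c:7]1[cH:3][c:5](-c2cccs2)[n:4](C)[n:6]1`, is a five-membered ring of C7, N6, N4, C5 and C3. It keeps the ester group on C7, the methyl group on N4 and the thienyl ring on C5.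

The forecaster reasoned that both new bonds would form in one transition state. The forecaster judged the dipole to be a reactive, high-energy species. The forecaster reasoned that the ester group on C7 would lower the vacant orbital of the dipole, and it argued that the thienyl group would raise the filled orbital of the alkyne. A small gap between those orbitals should result, and that gap should keep the barrier down.

The distances were expected to differ. The forecaster argued that C3 would have the largest coefficient in the relevant frontier orbital of the alkyne. It reasoned that C7 would be the larger-coefficient end of the dipole. The forecaster concluded that C7-C3 should be shorter than N4-C5 at the transition state. It reasoned that N4-C5 would trail next to the thienyl ring. The forecaster expected a strongly exothermic reaction, and it concluded that the transition state should sit early on the path with both forming bonds long.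

The calculation now takes over from the structures. The setting, unless another is named: electronic energy, ωB97M-V/def2-TZVP//B3LYP-D3(BJ)/def2-SVP, the gas phase, with a barrier measured from the complex of the two partners. How many stages does the path have? The path has a single stage. How high is the climb from the complex to the saddle point? The barrier in electronic energy above the complex of the two partners in the gas phase, always with the saddle point and the minima on both sides as optimised at B3LYP-D3(BJ)/def2-SVP, comes to 8.2 kcal/mol at B3LYP-D3(BJ)/def2-SVP, 11.3 kcal/mol at M06-2X/6-311+G(d,p), 10.1 kcal/mol at M06-2X/6-31G(d), 11.3 kcal/mol at ωB97X-D/6-311+G(d,p) and 11.0 kcal/mol at ωB97M-V/def2-TZVP. The blind forecast of 11.0 kcal/mol for the barrier in electronic energy above the complex of the two partners at ωB97M-V/def2-TZVP//B3LYP-D3(BJ)/def2-SVP in the gas phase is exactly the calculated value and counts as a hit.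

What do the partners spend on reaching the geometry of the saddle point? The electronic distortion energy of partner A at B3LYP-D3(BJ)/def2-SVP in the gas phase, 9.6 kcal/mol, is larger than that of partner B, 4.0 kcal/mol. Against that distortion the calculation sets an electronic interaction energy of -12.2 kcal/mol between the two distorted partners at the transition state at B3LYP-D3(BJ)/def2-SVP in the gas phase. Between the frontier orbitals of the two partners, the gap from the HOMO of partner A to the LUMO of partner B at B3LYP-D3(BJ)/def2-SVP, 5.3 eV, is larger than the gap from the HOMO of partner B to the LUMO of partner A at B3LYP-D3(BJ)/def2-SVP, 5.0 eV.

The geometry of the saddle point comes next, beginning at the carbon end of the new ring. The optimised structure has a C7-C3 distance of 2.26 Å at the transition state. The forecast of 2.20 Å for C7-C3 is 0.06 Å shorter than the calculated value and counts as a hit. Over at the nitrogen end, the same structure has an N4-C5 distance of 2.64 Å. On this distance, the forecast of 2.50 Å for N4-C5 is 0.14 Å shorter than the calculated value and counts as a hit. At the other end of the path, the ring closes with a C7-C3 distance of 1.41 Å at the product end of the path and an N4-C5 distance of 1.38 Å. The whole step comes to a -110.9 kcal/mol reaction energy at ωB97M-V/def2-TZVP//B3LYP-D3(BJ)/def2-SVP in the gas phase, in electronic energy, between the minima at the two ends of the path.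

The remaining question concerns the electrons shared between the atoms. By bond order is meant the Wiberg bond order in the IAO basis, at B3LYP-D3(BJ)/def2-SVP. The saddle point shows a bond order of 0.23 for C7-C3 at the transition state and a bond order of 0.12 for N4-C5. The bonds already present in the partners show a bond order of 1.55 for N6-N4, a bond order of 1.97 for C7-N6 and a bond order of 2.57 for C3-C5. For the two forming bonds, the calculation assigns a synchronicity of 0.71 at the transition state. Measured along the way to the product, C7-C3 has covered 17% of the way to its product bond order at the transition state, and N4-C5 has covered 9% of the way to its product bond order. The two forming bonds have made 13% of their change in bond order on average. The blind forecast that the transition state would be early holds: the saddle point is early.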